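In `C/[N:4]=[N+:9](\C)[N-:1]c1ccccc1Cl.Cl[C:8]#[CH:6]>>C[N:4]1[N:9](C)[N:1](c2ccccc2Cl)[CH:6]=[C:8]1Cl`, a methyl group sits on N4 and another methyl group sits on N9, while N1 bears a phenyl ring with a chlorine on the ring carbon adjacent to the one joined to N1. The three nitrogens form an open chain with N9 in the middle. N4 is double-bonded to N9, N9 carries a formal positive charge, and N1, at the other end of the chain, carries a formal negative charge. The partner is chloroacetylene, two carbons joined by a triple bond: C8 bears a chlorine and C6 bears a hydrogen. Each end of the nitrogen chain meets one carbon of that triple bond. At one end the new bond N4-C8 forms, joining the methyl-bearing terminal nitrogen to the chlorine-bearing carbon. At the other end the new bond N1-C6 forms, joining the nitrogen with the chlorophenyl ring to the hydrogen-bearing carbon. No drawn bond breaks. N4-N9 drops to a single bond, and C8-C6 drops to a double bond. The product carries a new five-membered ring with no formal charge on any atom.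

This reaction's class has a card (a summary in numbers, counted over reactions of one class), which rests on 46 reactions of our own computing; each is, as drawn, a 1,3-dipolar cycloaddition of an azimine to an alkyne; without exception they pair an azimine that bears methyl groups on its middle nitrogen and one end nitrogen and a group on the other, with a terminal alkyne; of each the card counts the path that bonds the substituted carbon of the alkyne to the methyl-bearing end nitrogen of the dipole; their size: 15 to 19 non-hydrogen atoms in all. At ωB97M-V/def2-TZVP//B3LYP-D3(BJ)/def2-SVP in the gas phase, all energies are electronic; a barrier counts from the separated molecules. 13.3 kcal/mol is the card's median barrier, and 10.8 kcal/mol to 17.9 kcal/mol holds eight of ten of its barriers. As an estimate for a member left out, the median of the others has a mean absolute error of 2.4 kcal/mol; for 48% of the members it lies within two kcal/mol. Left out in its turn, this reaction is given 13.3 kcal/mol. 21.6 kcal/mol is the barrier from this reaction's own calculation. Of the card's barriers eight in ten fill a range, and this one lies over its upper end. At 8.3 kcal/mol too low, the estimate's miss is larger than the card's mean error of 2.4 kcal/mol. At the saddle point, the card has N4-C8 between 2.08 Å and 2.27 Å in eight of ten reactions and estimates 2.13 Å; calculated: 2.15 Å; the card has N1-C6 between 2.05 Å and 2.25 Å in eight of ten reactions and estimates 2.16 Å; calculated: 2.13 Å. To within 0.03 Å the two forming bonds are equally long in the card's estimate and in the calculation alike.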